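`COC(=O)c1ccc(/[N:9]=[CH:7]/[O:3][C:6](C)=O)cc1`

N9 carries a benzene ring with a methyl ester group para to it, and N9 is doubly bonded to C7. C7 bears one hydrogen and a single bond to O3, and O3 in turn bears an acetyl group through its carbonyl carbon, C6. The reaction as drawn is `COC(=O)c1ccc(/[N:9]=[CH:7]/[O:3][C:6](C)=O)cc1>>COC(=O)c1ccc([N:9]([CH:7]=[O:3])[C:6](C)=O)cc1`. As drawn, from left to right, this step is a Mumm rearrangement. Read across the arrow, the acetyl group has moved from O3 to N9: N9-C6 forms and O3-C6 breaks. C7-O3 rises to a double bond and C7-N9 drops to a single bond, so C7 ends as a formyl carbon and N9 carries three carbon substituents.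

The saddle point and the minima on both sides were optimised at B3LYP-D3(BJ)/def2-SVP in the gas phase. Three further levels, B3LYP-D3(BJ)/def2-TZVP, M06-2X/6-311+G(d,p) and ωB97X-D/def2-SVP, enter as single points on those geometries. How high is the barrier of this step at each of the four levels? How far, and in which direction, does each single point lie from the number at the geometry's own level? What follows is electronic energy at B3LYP-D3(BJ)/def2-SVP in the gas phase wherever nothing else is named, with each barrier counted from the reactant at its lowest located minimum.

Begin with the basis set: going from B3LYP-D3(BJ)/def2-SVP to B3LYP-D3(BJ)/def2-TZVP//B3LYP-D3(BJ)/def2-SVP, in electronic energy in the gas phase, moves the barrier, counted from the reactant at its lowest located minimum, by 0.4 kcal/mol, which counts as about the same. Next comes a different functional with a different basis set: going from B3LYP-D3(BJ)/def2-SVP to M06-2X/6-311+G(d,p)//B3LYP-D3(BJ)/def2-SVP, in electronic energy in the gas phase, raises the barrier, counted from the reactant at its lowest located minimum, by 4.4 kcal/mol. The third single point keeps the basis set of the geometry's own level: going from B3LYP-D3(BJ)/def2-SVP to ωB97X-D/def2-SVP//B3LYP-D3(BJ)/def2-SVP, in electronic energy in the gas phase, raises the barrier, counted from the reactant at its lowest located minimum, by 2.8 kcal/mol. For the barriers themselves, on the geometries optimised at B3LYP-D3(BJ)/def2-SVP, the saddle point's and those of the minima on both sides, the barrier in electronic energy above the reactant at its lowest located minimum in the gas phase comes to 22.3 kcal/mol at B3LYP-D3(BJ)/def2-SVP, 21.9 kcal/mol at B3LYP-D3(BJ)/def2-TZVP, 26.8 kcal/mol at M06-2X/6-311+G(d,p) and 25.1 kcal/mol at ωB97X-D/def2-SVP.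

What separates the two ends of the step? The step comes out with a -11.5 kcal/mol reaction energy in electronic energy between the separate, relaxed molecules of the two sides at B3LYP-D3(BJ)/def2-SVP in the gas phase. Next stands a -9.5 kcal/mol reaction energy in electronic energy between the separate, relaxed molecules of the two sides at B3LYP-D3(BJ)/def2-TZVP//B3LYP-D3(BJ)/def2-SVP in the gas phase. The remaining two single points give a -10.1 kcal/mol reaction energy in electronic energy between the separate, relaxed molecules of the two sides at M06-2X/6-311+G(d,p)//B3LYP-D3(BJ)/def2-SVP in the gas phase and a -12.4 kcal/mol reaction energy in electronic energy between the separate, relaxed molecules of the two sides at ωB97X-D/def2-SVP//B3LYP-D3(BJ)/def2-SVP in the gas phase.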